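In `C/[CH:9]=[CH:5]/[CH:2]=[CH2:1].CC[C:6]#[C:4]C(=O)C(F)(F)F>>CC[C:6]1=[C:4](C(=O)C(F)(F)F)[CH2:1][CH:2]=[CH:5][C@@H:9]1C`, a methyl group stands on C9, one end of the diene, while C1, the other end, is a methylene carbon; on the alkyne, an ethyl group stands on C6 and a carbonyl carbon bearing a trifluoromethyl group stands on C4. The step drawn here, read from left to right, is a Diels-Alder reaction with an alkyne as the dienophile. Turning an acyl group about its bond to the alkyne carbon can give more than one saddle point, and only one of them is given here, so its barrier is not shown to be the lowest; a check of eight reactions of amide, aldehyde, trifluoromethyl ketone and diester alkynes (b3lyp-d3bj with def2-svp, up to five starts each) found two to four, the two lowest about the same in height on six, close on two.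

The left side holds two open-chain molecules. The diene `[CH2:1]=[CH:2]/[CH:5]=[CH:9]/C` has five carbon atoms, with double bonds at C1-C2 and C5-C9 joined by the single bond C2-C5, and C5-C9 is drawn trans. The alkyne `CC[C:6]#[C:4]C(=O)C(F)(F)F` has its triple bond at C4-C6 and its ketone group directly on C4. The right side holds one molecule, `CC[C:6]1=[C:4](C(=O)C(F)(F)F)[CH2:1][CH:2]=[CH:5][C@@H:9]1C`, in which a ring of six carbon atoms runs C1, C2, C5, C9, C6, C4 and back to C1. Two bonds form: C1-C4 joins the methylene end of the diene to the acyl-bearing alkyne carbon, and C9-C6 joins the methyl-bearing end of the diene to the ethyl-bearing alkyne carbon. No bond between two labelled atoms is gone. C1-C2 drops to a single bond, C5-C9 drops to a single bond, C2-C5 rises to a double bond, and C4-C6 drops to a double bond. The two ring double bonds, C2-C5 and C4-C6, stand apart, separated on one side by C1 and on the other by C9. C9 is the one stereocentre of the product, drawn in a single configuration.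

The energies are electronic, in the gas phase; the two levels differ in how the energy is computed, not in the structures: the geometries are those of B3LYP-D3(BJ)/def2-SVP; each reaction energy is taken between the separate, relaxed molecules of the two sides. The reaction energy of this step is -57.5 kcal/mol at M06-2X/def2-TZVP, -60.6 kcal/mol at ωB97M-V/def2-TZVP; that is a shift of -3.1 kcal/mol. Over 393 counted steps of this class, the shift has a median of -3.6 kcal/mol, eight of ten from -4.7 kcal/mol to -2.4 kcal/mol; among those counted, this step lies inside that span. As to a further step of the class, the estimate of the reaction energy at ωB97M-V/def2-TZVP is the value at M06-2X/def2-TZVP less 3.6 kcal/mol; 1.2 kcal/mol is the margin, as far as that span reaches from the median; such a margin covers the move from one level to the other and says nothing of the error left at the second. This step by the rule: -57.5 kcal/mol less 3.6 kcal/mol comes to -61.1 kcal/mol; at ωB97M-V/def2-TZVP the calculation gives -60.6 kcal/mol; the two values lie 0.5 kcal/mol apart, inside the margin; if the 3.6 kcal/mol is left out, the gap comes to 3.1 kcal/mol.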